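In the diazo compound `CC(=O)[CH:8]=[N+:4]=[N-:9]` an acetyl group sits on C8, the carbon that carries the diazo unit N4 and N9. In the alkene `C[C:3](CO)=[CH2:6]` the carbon C3 bears a methyl and a hydroxymethyl group, and C6 is an unsubstituted methylene end. In the product `CC(=O)[C@H:8]1[N:4]=[N:9][C@:3](C)(CO)[CH2:6]1` the new bonds C8-C6 and N9-C3 form, so a five-membered ring closes and C3 becomes a quaternary carbon. The path considered is the one with the acetyl carbonyl group s-trans to the C8-N4 double bond.

The forecaster reasoned that the acetyl group would draw electron density from the dipole and let it accept from the alkene. It reasoned that the quaternary centre arising at C3 would add a cost, and that the acetyl group would give up its conjugation on the way to the ring. The barrier was expected to lie above that of an unsubstituted pair. The reaction energy should be strongly negative in the forecaster's view, since two pi bonds would become two sigma bonds. The forecaster thought that the same lost conjugation and the substitution at C3 would temper this release.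

A convention is needed before any energy is quoted: what follows is electronic energy at ωB97M-V/def2-TZVP on geometries from B3LYP-D3(BJ)/def2-SVP in the gas phase wherever nothing else is named, with each barrier counted from the separated molecules. For the saddle point the calculation gives a barrier in electronic energy above the separated molecules at ωB97M-V/def2-TZVP//B3LYP-D3(BJ)/def2-SVP in the gas phase that comes to 19.2 kcal/mol. The blind forecast of 17.0 kcal/mol for the barrier in electronic energy above the separated molecules at ωB97M-V/def2-TZVP//B3LYP-D3(BJ)/def2-SVP in the gas phase came out 2.2 kcal/mol too low. The ring closure is computed with a -36.6 kcal/mol reaction energy in electronic energy between the separate, relaxed molecules of the two sides at ωB97M-V/def2-TZVP//B3LYP-D3(BJ)/def2-SVP in the gas phase. On the energy of reaction, the blind forecast of -32.0 kcal/mol for the reaction energy in electronic energy between the separate, relaxed molecules of the two sides at ωB97M-V/def2-TZVP//B3LYP-D3(BJ)/def2-SVP in the gas phase came out 4.6 kcal/mol too high.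

The same saddle point can be quoted in other kinds of energy. Zero-point energy is the vibrational energy that a molecule keeps even in its lowest vibrational state. With this term, going from electronic energy to electronic energy with zero-point energy at B3LYP-D3(BJ)/def2-SVP in the gas phase raises the barrier, counted from the separated molecules, by 1.4 kcal/mol. As for the thermal correction, going from electronic energy to enthalpy at B3LYP-D3(BJ)/def2-SVP in the gas phase moves the barrier, counted from the separated molecules, by 0.8 kcal/mol, which counts as about the same. The free energy is another matter, and the computed value is a barrier in free energy (low modes after Grimme, 1 atm) above the separated molecules at ωB97M-V/def2-TZVP//B3LYP-D3(BJ)/def2-SVP in the gas phase that comes to 33.9 kcal/mol. With the other standard state one finds a barrier in free energy (low modes after Grimme, 1 M) above the separated molecules at ωB97M-V/def2-TZVP//B3LYP-D3(BJ)/def2-SVP in the gas phase that comes to 32.0 kcal/mol.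

There remains the starting point of the count. The two partners form a complex, and from it the climb comes out as a barrier in electronic energy above the complex of the two partners at ωB97M-V/def2-TZVP//B3LYP-D3(BJ)/def2-SVP in the gas phase that comes to 23.0 kcal/mol.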